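`O=[C:7]1[O:1][C@@H:6]2[CH:3]=[CH:9][C@@:10]1(Cl)[CH:8]=[C:4]2c1ncco1`

Chlorine on C10, a hydrogen on C6 and an oxazole ring on C4, the neighbour of C6, are what stands at and beside the reacting atoms in `O=[C:7]1[O:1][C@@H:6]2[CH:3]=[CH:9][C@@:10]1(Cl)[CH:8]=[C:4]2c1ncco1>>O=[C:7]=[O:1].Cl[c:10]1[cH:9][cH:3][cH:6][c:4](-c2ncco2)[cH:8]1`. The step drawn here, read from left to right, is a retro-Diels-Alder loss of carbon dioxide from the bicyclic adduct of a 2-pyrone and an alkyne.

What is the molecule on the left? Three two-atom bridges link C6 and C10: O1 with C7, C3 with C9, and C4 with C8. The bridge through O1 and C7 is a cyclic ester: C7 carries a doubly bonded oxygen and is joined to C10, and O1 is joined to C6. The oxazole ring is bound to C4 through its carbon between nitrogen and oxygen.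

What stands on the right? Two molecules. One is carbon dioxide, made up of C7, O1 and the doubly bonded oxygen of the ester. The other is a benzene ring whose chlorine and oxazole ring stand on C10 and C4, with C8 between them.

Which bonds are gone, and which are new? Two bonds break: C10-C7 and C6-O1. No new bond joins two atoms that were apart in the reactant. O1-C7 rises to a double bond. The single bonds C10-C9, C10-C8, C3-C6 and C6-C4 and the double bonds C9-C3 and C8-C4 of the reactant are the six bonds of the benzene ring in the product.

Electronic energies in the gas phase are used throughout; both levels are run on one set of geometries, from B3LYP-D3(BJ)/def2-SVP; by reaction energy is meant the difference between the separate, relaxed molecules of the two sides. The reaction energy of this step is -50.4 kcal/mol at M06-2X/def2-TZVP, -47.5 kcal/mol at ωB97M-V/def2-TZVP: a shift of +2.9 kcal/mol. In this class, with 367 steps counted, the same change of level shifts the reaction energy by +2.7 kcal/mol in the median, by +2.4 kcal/mol to +3.2 kcal/mol in eight of ten; among those counted, this step lies inside that span. Given a further step of the class, the estimate of the reaction energy at ωB97M-V/def2-TZVP is the value at M06-2X/def2-TZVP plus 2.7 kcal/mol, allowing 0.5 kcal/mol, that span's farthest reach from its median; what the margin covers is the shift's spread among the counted steps, not the error of either level. Worked on this step, -50.4 kcal/mol plus 2.7 kcal/mol makes -47.7 kcal/mol; at ωB97M-V/def2-TZVP the calculation gives -47.5 kcal/mol; the two values lie 0.2 kcal/mol apart, inside the margin.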